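The reactant is a five-membered ring holding a ring oxygen with a formal positive charge, doubly bonded to nitrogen, next to a ring carbon that bears a hydroxyl group and a formal negative charge; an ethyl group hangs on the ring carbon beside nitrogen. In the product the ethyl group sits on the hydroxyl-bearing carbon: `C[CH2:8][C@@H:9]1C[C-:4](O)[O+:5]=[N:2]1>>C[CH2:8][C:4]1(O)C[CH:9]=[N:2][O:5]1`. As drawn, C4-C8 forms and C8-C9 breaks.

In e, and in the order reactant end of the path, transition state, product end, the labelled atoms bear these IAO charges, at B3LYP-D3(BJ)/def2-SVP: C4 0.43, 0.42, 0.39; C8 -0.24, -0.35, -0.25; C9 0.00, -0.01, -0.03; N2 -0.39, -0.23, -0.07; O5 -0.13, -0.18, -0.30. C8 is the methylene carbon of the ethyl group, the atom that changes its ring partner, and at the transition state C8 is more negative than at the reactant end of the path, by 0.11 e, and than at the product end, by 0.10 e. N2 is the ring nitrogen, placed between the ring oxygen and the carbon that the ethyl group leaves, and among the labelled atoms N2 has become more positive by 0.16 e on the way to the transition state, more than any other.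

The Wiberg bond orders (IAO basis, at B3LYP-D3(BJ)/def2-SVP) of the bonds that change, again at the reactant end of the path, the transition state and the product end: C4-C8 0.01, 0.28, 0.98; C8-C9 0.97, 0.47, 0.01; C4-O5 1.40, 1.23, 0.90; C9-N2 1.03, 1.45, 1.88; as drawn, N2-O5 also changes, from a double to a single bond. Both C4-C8 and C8-C9 end at the methylene carbon of the ethyl group, and of the bonds that form or break, C8-C9, which breaks, has come furthest at the transition state, 52% of its change in bond order, and C4-C8, which forms, least, 28%. The synchronicity at the transition state is 0.70: it is counted only over the bonds that form or break (C4-C8 and C8-C9), not over those that only change their order, and 1 would mean that all of them have gone through the same share of their change in bond order. Added up over the changing bonds that end at one atom, the Wiberg orders at the reactant end of the path, at the transition state and at the product end come to: C8 (C4-C8 and C8-C9): 0.98, 0.75, 0.99, lowest at the transition state. Of every 100 labelled atoms, in the steps computed for this set as this one was, that have two or more changing bonds and are more negative at the transition state than at either end of the path, the sum of these bonds' orders is lowest at the transition state, by 0.10 or more against both ends, in 95, neither lowest nor highest by that much in 5, and highest in 0; C8 is one of the 95 with the lowest sum at the transition state. For the passage of the ethyl group from C9 to C4 across the ring, the calculation gives a 32.3 kcal/mol barrier in electronic energy above the minimum at the reactant end of the path at ωB97M-V/def2-TZVP//B3LYP-D3(BJ)/def2-SVP in the gas phase.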